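`CCC(=O)[N-:2][N+:5](C)=[CH2:7].FC(F)(F)[C:9]#[CH:6]`

Both reactions start from the same molecule, `[CH2:7]=[N+:5](C)[N-:2]C(=O)CC`, and in both its ends N2 and C7 meet a carbon-carbon triple bond between C6 and C9. The reaction of the trifluoromethyl member is drawn as `CCC(=O)[N-:2][N+:5](C)=[CH2:7].FC(F)(F)[C:9]#[CH:6]>>CCC(=O)[N:2]1[N:5](C)[CH2:7][CH:6]=[C:9]1C(F)(F)F`, and that of the methyl member as `CCC(=O)[N-:2][N+:5](C)=[CH2:7].C[C:9]#[CH:6]>>CCC(=O)[N:2]1[N:5](C)[CH2:7][CH:6]=[C:9]1C`. In each, C7-C6 and N2-C9 form in the same step, while C7-N5 drops to a single bond and C6-C9 to a double bond. The drawn product carries a five-membered ring. One thing differs: the group on C9, methyl in `[CH:6]#[C:9]C` and trifluoromethyl in `[CH:6]#[C:9]C(F)(F)F`. C9 is one end of the new bond N2-C9, and the varied group stands directly on this reacting atom; C6, the other carbon of the triple bond, carries the hydrogen and lies next to it. What does the exchange of this group do to the barrier? Does the new bond at C9 change its progress, does the bond at C6, and where does the charge on the reacting atoms differ?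

For the energies, unless the sentence names something else, read every energy as electronic energy at ωB97M-V/def2-TZVP on geometries from B3LYP-D3(BJ)/def2-SVP in the gas phase and every barrier as measured from the separated molecules. From the methyl member to the trifluoromethyl member the barrier in electronic energy above the separated molecules at ωB97M-V/def2-TZVP//B3LYP-D3(BJ)/def2-SVP in the gas phase goes down by 3.8 kcal/mol, from 13.7 kcal/mol to 9.9 kcal/mol. Beside this stands a second pair of barriers: the barrier in electronic energy above the separated molecules at B3LYP-D3(BJ)/def2-SVP in the gas phase for the trifluoromethyl member, 4.0 kcal/mol, is lower than that for the methyl member, 8.6 kcal/mol.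

Now the transition state of each member. By bond order is meant the Wiberg bond order in the IAO basis, by charge the IAO charge, at B3LYP-D3(BJ)/def2-SVP. The transition state is early in both members. At the new bond to C9, which carries the group, the two members are about the same in the share of its change in bond order that N2-C9 has made, and away from that bond they are about the same in the charge on C7, all at the transition state. The other new bond, C7-C6, reaches C6, the neighbour of C9: the share of its change in bond order that C7-C6 has made at the transition state of the methyl member, 34%, is larger than that at the transition state of the trifluoromethyl member, 27%. Where does the step end? The reaction energy in electronic energy between the separate, relaxed molecules of the two sides at ωB97M-V/def2-TZVP//B3LYP-D3(BJ)/def2-SVP in the gas phase for the trifluoromethyl member, -65.8 kcal/mol, is lower than that for the methyl member, -63.0 kcal/mol.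

Back at the transition states, the charge on the reacting atoms remains to be compared. At C9 itself, the charge on C9 at the transition state of the trifluoromethyl member, -0.08 e, is more negative than that at the transition state of the methyl member, 0.03 e. At N2, the atom that bonds to C9, the charge on N2 at the transition state of the methyl member, -0.35 e, is more negative than that at the transition state of the trifluoromethyl member, -0.32 e. At C6, the charge on C6 at the transition state of the methyl member, -0.27 e, is more negative than that at the transition state of the trifluoromethyl member, -0.20 e. Does the charge on C6 go along with the barrier here?

In this pair the lower barrier in electronic energy above the separated molecules at ωB97M-V/def2-TZVP//B3LYP-D3(BJ)/def2-SVP in the gas phase goes with the less negative charge on C6 at the transition state.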